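Before trusting any account of this fragmentation, I want to know what the atoms are doing at each place on the way. Begin at the reactant end, with every bond still as drawn: `O=[C:9]1[C:5](=[O:1])[CH:4]=[CH:2][CH2:3]1` is a ring of five carbons, C9, C5, C4, C2 and C3. C9 and C5 each carry a carbonyl oxygen and are neighbours. C4 and C2 share the double bond of the ring, and C3 is the methylene group between C2 and C9.

The products are `[C-:5]#[O+:1]`, `[CH:4]#[CH:2]` and `[CH2:3]=[C:9]=O`, three molecules out of one ring. Reading the labels, C5 leaves with O1, C4 leaves with C2, and C9 leaves with C3 and its own oxygen. So three ring bonds have to go: C9-C5 breaks, C3-C2 breaks, and C4-C5 breaks. The two ring bonds that survive each gain in the drawing: C9-C3 rises to a double bond, and C2-C4 goes from double to triple; outside the ring, C5-O1 also goes from double to triple. The reacting atoms form a ring of five atoms at the transition state.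

What is open? How stretched are the three breaking bonds at a given place on the path, and what energy goes with that? Where does the transition state lie? How high is it? Do the bond changes come in one stage or in several?

Two conventions are needed to ask this properly. For energies, barriers are counted from the minimum at the reactant end of the path; unless something else is named they are given in electronic energy, in the gas phase, at B3LYP-D3(BJ)/def2-SVP. For the bonds, by bond order is meant the Wiberg bond order in the IAO basis.

On the last question the calculation is plain: along the path the bonds change in one stage.

Now a place on the reactant side of the path, where the thing to look at is the length and bond order of each of the three ring bonds that must be given up. The calculation gives that 25% into the stretch of the path in which the bonds change, the electronic energy at B3LYP-D3(BJ)/def2-SVP in the gas phase stands at 50.7 kcal/mol above the minimum at the reactant end of the path; C9-C5 is 1.98 Å long (bond order 0.64), C3-C2 is 1.83 Å long (0.91), C4-C5 is 1.65 Å long (0.93).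

Where is the top? According to the calculation, the transition state comes at 64% of the stretch of the path in which the bonds change, and judged by how far the bond changes have come, the transition state is late. For two of the breaking bonds a comparison at that place can be made: C9-C5 and C3-C2 are about equally far along at the transition state.

How high is it? The calculation gives a barrier of 104.6 kcal/mol in electronic energy above the minimum at the reactant end of the path at B3LYP-D3(BJ)/def2-SVP in the gas phase. Does that height depend on the method used for the geometry? A second energy evaluation on the same geometry gives a barrier of 104.7 kcal/mol in electronic energy above the minimum at the reactant end of the path at ωB97M-V/def2-TZVP//B3LYP-D3(BJ)/def2-SVP in the gas phase.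

What remains to be checked is the far side of the top: what is left of the three ring bonds there, and where the energy stands. The calculation gives that 74% into the stretch of the path in which the bonds change, the electronic energy at B3LYP-D3(BJ)/def2-SVP in the gas phase stands at 101.8 kcal/mol above the minimum at the reactant end of the path; C9-C5 is 2.34 Å long (bond order 0.15), C3-C2 is 2.39 Å long (0.15), C4-C5 is 2.15 Å long (0.25).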